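Read off the drawing, `C/[N+:6]([CH2-:7])=[CH:9]/C#N.CO/[CH:8]=[CH:2]/C>>CO[C@@H:8]1[C@H:9](C#N)[N:6](C)[CH2:7][C@H:2]1C` places a cyano group on C9 and a methoxy group on C8, the two carbons that become bonded to each other, while a methyl group sits on C2 and C7 carries only its two hydrogens.

The step drawn here, read from left to right, is a 1,3-dipolar cycloaddition of an azomethine ylide to an alkene.

The ylide, `[CH2-:7]/[N+:6](C)=[CH:9]\C#N`, is a chain of three atoms: C7, N6 and C9. Its middle atom, N6, carries a methyl group and the formal positive charge. C7 is a methylene end with the formal negative charge, and C9 holds one hydrogen and the cyano group and is joined to N6 by a double bond. The methyl group on N6 and the cyano group on C9 are drawn trans across that double bond. The alkene, `C/[CH:2]=[CH:8]/OC`, has two doubly bonded carbons with one hydrogen each: C8 bears the methoxy group and C2 the methyl group, and these two groups are drawn trans across the C8-C2 double bond.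

Two bonds form in this step: C9-C8, joining the cyano-bearing end of the ylide to the methoxy-bearing carbon, and C7-C2, joining the methylene end to the methyl-bearing carbon. C8-C2 and N6-C9 each drop to a single bond. The product, `CO[C@H:8]1[C@H:2](C)[CH2:7][N:6](C)[C@H:9]1C#N`, is a five-membered ring of C8, C9, N6, C7 and C2 with no formal charges, and it has defined stereocentres at C8, C9 and C2. The transition state of the step has the endo shape. Endo and exo go by the alkene's methyl group here, and not by its ether group.

Gas phase, electronic energies, barriers from the separated molecules; the geometries come from B3LYP-D3(BJ)/def2-SVP. -9.4 kcal/mol: by so much this step's barrier moves from B3LYP/def2-SVP, 11.4 kcal/mol, to B3LYP-D3(BJ)/def2-SVP, 2.0 kcal/mol. That move has a median of -9.1 kcal/mol in its class (61 steps computed alike) and runs from -10.1 kcal/mol to -7.9 kcal/mol in eight of ten: this step lies inside that span. The barrier at B3LYP/def2-SVP with the class's median added came within 1.2 kcal/mol of the barrier at B3LYP-D3(BJ)/def2-SVP in eight of ten or more of these steps: allow for as much on a next step of the class. On this step itself 11.4 kcal/mol with the median added gives 2.3 kcal/mol, 0.3 kcal/mol from the 2.0 kcal/mol at B3LYP-D3(BJ)/def2-SVP: within that allowance; without the median added the miss is 9.4 kcal/mol; this step is itself among the 61 steps counted.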